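Student: When this open chain closes to a four-membered ring, where along the way does the new bond appear, and how high is the climb?

Tutor: Let us start at the reactant end, with the chain still open. The reactant is `C/[N:7]=[C:3](N)/[C:9](C)=[CH:4]\O`. Read it from the nitrogen: N7 carries a methyl group and is drawn with a double bond to C3. C3 also bears an amino group and is joined by a single bond to C9. C9 carries a methyl group and is drawn with a double bond to C4, and C4 holds a hydrogen and the hydroxyl group. So the four labelled atoms form a chain, N7, C3, C9, C4, with a double bond at each end and a single bond in the middle.

Now the product, `C[N:7]1[C:3](N)=[C:9](C)[CH:4]1O`. Here N7 and C4 are joined, so a ring of four atoms has closed. The bond C4-N7 forms. In the drawing, C9-C4 drops to a single bond, C3-C9 rises to a double bond, and C3-N7 drops to a single bond. The reacting atoms at the transition state make up that same ring of four.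

That leaves three questions. How do the two chain ends stand to each other at given places on the path, and what is the energy there? Where does the transition state lie? Do the four bonds change in a single sweep or in separate phases?

Two conventions come ahead of any number. On terms, by bond order is meant the Wiberg bond order in the IAO basis. On energies, unless something else is named, an energy here is an electronic energy at B3LYP-D3(BJ)/def2-SVP in the gas phase, and a barrier is counted from the minimum at the reactant end of the path.

Look now at the gap between C4 and N7 close to the start of the stretch. The calculation gives that 3% into the stretch of the path in which the bonds change, the electronic energy at B3LYP-D3(BJ)/def2-SVP in the gas phase stands at 28.0 kcal/mol above the minimum at the reactant end of the path; C4-N7 is 2.45 Å long (bond order 0.11).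

As for the sequence of the four changes, the calculation finds that along the path the bonds change in one stage.

The next thing to find is the top of the path. According to the calculation, the transition state lies at 46% of the stretch of the path in which the bonds change. For the closing bond itself, C4-N7 reaches half of its change at 49% of that stretch. Judged by how far the bond changes have come, the transition state is central.

How high is that top? The calculation gives a 41.3 kcal/mol barrier in electronic energy above the minimum at the reactant end of the path at B3LYP-D3(BJ)/def2-SVP in the gas phase. On the same geometries the second method gives a 43.9 kcal/mol barrier in electronic energy above the minimum at the reactant end of the path at ωB97M-V/def2-TZVP//B3LYP-D3(BJ)/def2-SVP in the gas phase.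

Finally, step across the top and look once again at the two ring-closing atoms and at the energy. There the calculation gives that 51% into the stretch of the path in which the bonds change, the electronic energy at B3LYP-D3(BJ)/def2-SVP in the gas phase stands at 41.1 kcal/mol above the minimum at the reactant end of the path; C4-N7 is 2.07 Å long (bond order 0.49).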